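The bonds to be made and broken are read from the drawn reaction `Fc1cc(F)cc(C[S:4][O:2][CH2:5][C:7]#[CH:6])c1>>Fc1cc(F)cc(C[S@:4]([CH:6]=[C:7]=[CH2:5])=[O:2])c1`: C6-S4 forms and C5-O2 breaks. As drawn, from left to right, this step is a [2,3]-sigmatropic rearrangement of a propargylic sulfenate to an allenyl sulfoxide. In the reactant, S4 has two partners: O2 and the methylene carbon of a benzyl group whose ring carries two fluorine atoms, each meta to that methylene carbon. O2 is bonded to C5, a methylene carbon, and C5 to C7. C7 is joined by a triple bond to the terminal carbon C6, which bears one hydrogen. The atoms S4, O2, C5, C7 and C6 make up a chain of five atoms, and the new bond C6-S4 joins its two ends. In the product, S4 has three partners: the benzylic carbon, C6 and O2. O2-S4 rises to a double bond, and O2 is a terminal oxygen with no bond to carbon. C7-C5 rises to a double bond. C6-C7, a triple bond in the reactant, is a double bond in the product. C6, C7 and C5 form a cumulated pair of double bonds, with C5 as a terminal methylene group and C7 bearing no hydrogen. S4 is drawn in the product as a stereocentre with one defined configuration. One set of geometries, optimised at B3LYP-D3(BJ)/def2-SVP, serves both levels; each reaction energy is taken between the reactant and the product, each at its lowest located minimum; all energies are electronic energies in the gas phase. From B3LYP-D3(BJ)/def2-SVP to B3LYP-D3(BJ)/def2-TZVP this step's reaction energy goes from 2.7 kcal/mol to -8.9 kcal/mol, a shift of -11.6 kcal/mol; the reaction energy's sign turns between the two levels. Within the class, over 89 counted steps, the median shift is -11.8 kcal/mol and eight of ten fall between -12.8 kcal/mol and -11.3 kcal/mol; this step, one of those counted, lies inside that span. For a further step in this class, the class's rule gives its reaction energy at B3LYP-D3(BJ)/def2-TZVP as the one at B3LYP-D3(BJ)/def2-SVP less 11.8 kcal/mol, with a margin of 1.0 kcal/mol, that span's farthest reach from its median; that margin is on the change of level alone. This step by the rule: 2.7 kcal/mol less 11.8 kcal/mol comes to -9.1 kcal/mol, where B3LYP-D3(BJ)/def2-TZVP gives -8.9 kcal/mol, a gap of 0.2 kcal/mol, inside the margin.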